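Which bonds must be made and broken in `CO[C:4](=[O:9])[CH-:5][N+:3]#[C:2]C[Si](C)(C)C>>CO[c:4]1[o:9][c:2](C[Si](C)(C)C)[n:3][cH:5]1`, and where does the barrier of this step stand within its class? The step drawn here, read from left to right, is a ring closure of a C-acyl nitrile ylide to an oxazole. One bond is made, C2-O9, and no bond breaks; three others change order. The reactant carries a formal positive charge on N3 and a formal negative charge on C5, which bears one hydrogen. N3 is joined to C5 by a single bond and to C2 by a triple bond. C2 carries a trimethylsilylmethyl group. C4 is the carbonyl carbon of a methyl ester: it is bonded to C5, doubly bonded to O9 and bears a methoxy group. C2-O9 closes the ring. C4-O9 drops to a single bond, C5-C4 rises to a double bond, and C2-N3 drops to a double bond. The product is a neutral oxazole, a five-membered ring of O9, C2, N3, C5 and C4. The geometries are those optimised in the gas phase, and a solvent model enters by single-point energies on them; every barrier here is an electronic energy at B3LYP-D3(BJ)/def2-SVP; a barrier is counted from the reactant at its lowest located minimum. This step's barrier is 9.6 kcal/mol in the gas phase and 10.2 kcal/mol in a conductor-like polarizable continuum model of toluene: a change of +0.6 kcal/mol. In the class as counted, 38 steps, eight of ten shifts lie from +0.3 kcal/mol to +0.9 kcal/mol, around a median of +0.6 kcal/mol; this step is one of the counted; it lies within that span. As for a further step of this class, to get the barrier in the conductor-like model of toluene, add 0.6 kcal/mol to the one in the gas phase; the margin that goes with the estimate is 0.3 kcal/mol (so far does the span reach from its median); the margin speaks of the shift alone and leaves open whether the continuum model is right. Put to this step, the rule gives 9.6 kcal/mol plus 0.6 kcal/mol, or 10.2 kcal/mol: to the tenth the barrier computed in the conductor-like model of toluene; without the 0.6 kcal/mol of the rule the gap is 0.6 kcal/mol.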